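`C/[CH:2]=[CH:5]/C.N#Cc1cccc([C:10](=[O:6])[O:8][OH:9])c1>>C[C@H:2]1[C@H:5](C)[O:9]1.N#Cc1cccc([C:10]([OH:6])=[O:8])c1`

`C/[CH:2]=[CH:5]/Br.N#Cc1cccc([C:10](=[O:6])[O:8][OH:9])c1>>C[C@@H:2]1[C@@H:5](Br)[O:9]1.N#Cc1cccc([C:10]([OH:6])=[O:8])c1`

One class holds both reactions shown: taken from left to right as drawn, either one is an epoxidation of an alkene by a peracid (the Prilezhaev reaction).

The methyl member and the bromo member start from one and the same peracid, in which C10 carries a double bond to O6 and a single bond to O8, O8 is bonded to O9, and O9 carries H9. Beside the peracid, the left-hand side of each member holds an alkene whose double bond is C2-C5, with a methyl group on C2. The right-hand side of each member also holds two separate molecules. One is an epoxide, a three-membered ring of two carbons and one oxygen. The other is the carboxylic acid derived from the peracid. Three bonds stand on the right-hand side that the left-hand side lacks: C2-O9 and C5-O9, which close the ring, and H9-O6 in the acid. Two bonds of the left-hand side are gone: O9-H9 and O9-O8. C2-C5 drops to a single bond, C10-O6 drops to a single bond, and O8-C10 rises to a double bond. The one group that is changed stands on C5: a methyl group in the methyl member, a bromo group in the bromo member. C5 is itself an atom whose bonds change. On the left-hand side the group sits on this carbon of the double bond; on the right-hand side it sits on the same carbon as a ring atom of the epoxide, bonded to O9 and C2.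

Structures are not part of the comparison: reactants and products are those optimised at B3LYP-D3(BJ)/def2-SVP for both levels; two reaction energies within 1.0 kcal/mol of each other are too close to call; otherwise the more negative one is named as the lower; one definition serves both members: right-hand side less left-hand side, taken between the separate, relaxed molecules of the two sides; the reaction energies compared are electronic ones, for the gas phase.

The methyl member's reaction energy at M06-2X/def2-TZVP amounts to -56.8 kcal/mol, the bromo member's to -55.5 kcal/mol; the two differ by 1.3 kcal/mol, with the methyl member the lower.

For the reaction energy at ωB97M-V/def2-TZVP the calculation returns -53.8 kcal/mol for the methyl member and -52.8 kcal/mol for the bromo member; neither is named as the lower, since 1.0 kcal/mol is too close to call.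

Subtracting the methyl member's reaction energy from the bromo member's gives the energy of a formal exchange: the bromo member's reaction forwards, the methyl member's backwards.

The shifts from M06-2X/def2-TZVP to ωB97M-V/def2-TZVP are +3.0 kcal/mol (the methyl member) and +2.7 kcal/mol (the bromo member); that takes the difference from +1.3 kcal/mol to +1.0 kcal/mol: a change of 0.3 kcal/mol.

From 492 reactions of this class 756 pairs were formed and counted: a reaction energy shifts by 3.1 kcal/mol in the median, a difference by 0.2 kcal/mol (sizes only); eight in ten differences change by 0.4 kcal/mol at most; a lower member can be named at M06-2X/def2-TZVP in 420 pairs: at ωB97M-V/def2-TZVP the same member is lower in 391, the other in none, and the call is too close in 29; the pairs counted for the class include this pair.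

For one more pair from the class, carry the difference at M06-2X/def2-TZVP over unchanged; eight times out of ten the difference at ωB97M-V/def2-TZVP lies within 0.4 kcal/mol of that; the lower member stays the lower in 391 of 420 pairs that can be ranked; for a single reaction energy the median shift is 3.1 kcal/mol: at least twice a difference's 0.2 kcal/mol; the counts compare one setting with the other and give no verdict on either level.

Carried over unchanged, this pair's difference would be off by 0.3 kcal/mol, within the 0.4 kcal/mol allowed; the ranking that can be given at M06-2X/def2-TZVP, with the methyl member lower, is too close to call at ωB97M-V/def2-TZVP.

How often such an estimate holds was counted on some computed cases of the class; for further cases it may hold less often.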